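The methyl member as drawn: `O=C1CC[N+:8](=[CH2:6])[N-:2]1.C[CH:1]=[CH2:9]>>C[C@@H:1]1[N:2]2C(=O)CC[N:8]2[CH2:6][CH2:9]1`

The trifluoroacetyl member as drawn: `O=C1CC[N+:8](=[CH2:6])[N-:2]1.O=C(C(F)(F)F)[CH:1]=[CH2:9]>>O=C1CC[N:8]2[CH2:6][CH2:9][C@H:1](C(=O)C(F)(F)F)[N:2]12`

The pair shown is made of two reactions of a single class: each time, from left to right as drawn, a 1,3-dipolar cycloaddition of an azomethine imine to an alkene.

One group separates the two reactions: the group on C1 is a methyl group in the methyl member and a trifluoroacetyl group in the trifluoroacetyl member. The left-hand side of each holds two molecules. One is the same azomethine imine in both, a five-membered ring with a carbonyl group in it. Within that molecule, N8 carries a positive charge and a double bond to the exocyclic methylene carbon C6, while N2 carries a negative charge. The other molecule is the alkene, with its double bond between the terminal carbon C9 and the substituted carbon C1.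

The right-hand side of each holds one molecule, two five-membered rings sharing a nitrogen-nitrogen bond. Two bonds form, the same in both members: C6-C9 forms, joining the methylene carbon of the azomethine imine to the terminal alkene carbon, and N2-C1 forms, joining the negatively charged nitrogen to the substituted alkene carbon. C6-N8 drops to a single bond, and C9-C1 drops to a single bond. The formal charges on N2 and N8 are gone.

On both sides the changed group sits directly on C1, an atom whose bonds change. On the right-hand side, C1 is a ring atom bonded to N2. The trifluoroacetyl group is attached to C1 through its carbonyl carbon, and its three fluorines stand further off, on the next carbon.

Only the kind of energy changes; level and medium stay B3LYP-D3(BJ)/def2-SVP and the gas phase; reactants and products keep the structures optimised at B3LYP-D3(BJ)/def2-SVP, where their harmonic frequencies are computed as well; reaction energies are ranked with their signs, the more negative being the lower, and not ranked at 1.0 kcal/mol or less apart; both reaction energies are defined alike: the difference between the separate, relaxed molecules of the two sides, with the left-hand side subtracted; in the free energies the temperature is 298.15 K and each molecule is an ideal gas at 1 atm; both reactions join two molecules into one; the entropy lost with the free motion of two molecules enters only the free energy, with a plus sign.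

In electronic energy the methyl member shows a reaction energy of -44.6 kcal/mol, the trifluoroacetyl member one of -41.3 kcal/mol; the difference comes to 3.3 kcal/mol, and the lower value belongs to the methyl member.

For the reaction energy in free energy the calculation returns -25.7 kcal/mol for the methyl member and -22.1 kcal/mol for the trifluoroacetyl member, so that the methyl member lies 3.6 kcal/mol lower.

The difference, the trifluoroacetyl member's reaction energy less the methyl member's, is itself a reaction energy: that of a formal exchange, the trifluoroacetyl member's reaction run forwards and the methyl member's run backwards.

On going from electronic energy to free energy the reaction energy of the methyl member shifts by +18.9 kcal/mol, the one of the trifluoroacetyl member by +19.2 kcal/mol; the difference was +3.3 kcal/mol and becomes +3.6 kcal/mol: a change of 0.3 kcal/mol.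

In this class, where 288 pairs of 303 reactions are counted, by size, reaction energies shift by 18.9 kcal/mol in the median and differences change by 0.5 kcal/mol; eight in ten differences change by no more than 0.9 kcal/mol; of 200 pairs with a lower member in electronic energy, that member is still the lower in free energy in 175, the other one in none, and the call is too close in 25; the pairs counted for the class include this pair.

If a pair is a new one of this class, carry the difference in electronic energy over unchanged; eight times out of ten the difference in free energy lies within 0.9 kcal/mol of that; the lower member stays the lower in 175 of 200 pairs that can be ranked; single reaction energies are shifted at least twice as much, 18.9 kcal/mol against 0.5 kcal/mol in the median; the counts compare one setting with the other and give no verdict on the harmonic treatment.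

Held against that rule, this pair's difference changes by 0.3 kcal/mol, within the rule's 0.9 kcal/mol; in electronic energy as in free energy, the lower reaction energy belongs to the methyl member.

How often such an estimate holds was counted on some computed cases of the class; for further cases it may hold less often.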